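The bonds to be made and broken are read from the labels of `CN(C)[C:9]([O:6][CH2:4][C:2](c1ccco1)=[CH2:3])=[S:8]>>CN(C)[C:9](=[O:6])[S:8][CH2:3][C:2](c1ccco1)=[CH2:4]`: S8-C3 forms and O6-C4 breaks.

As drawn, from left to right, this step is a [3,3] rearrangement of an O-allylic thiono compound to the S-allylic thiolo compound, drawn as one step.

The reactant, `[CH2:3]=[C:2]([CH2:4][O:6][C:9](=[S:8])N(C)C)c1ccco1`, has C9 as a thiocarbonyl carbon: it carries a double bond to S8, a single bond to O6 and a dimethylamino group. O6 is joined to the methylene carbon C4, and C4 is joined to C2. C2 carries a furan ring, bound through the ring carbon next to the ring oxygen, and a double bond to the terminal methylene carbon C3. The product, `[CH2:4]=[C:2]([CH2:3][S:8][C:9](=[O:6])N(C)C)c1ccco1`, has C9 as a carbonyl carbon, with a double bond to O6, a single bond to S8 and a dimethylamino group. S8 is joined to the methylene carbon C3, and C3 is joined to C2, which carries the furan ring and a double bond to the terminal methylene carbon C4. C9-O6 rises to a double bond, and S8-C9 drops to a single bond. Within the three-carbon unit, C4-C2 rises to a double bond, and C2-C3 drops to a single bond. C3 and C4 each carry two hydrogens and no other substituent.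

Reaction energies are differences between the reactant and the product, each at its lowest located minimum; only the level of the energy changes: the geometries are those of B3LYP-D3(BJ)/def2-SVP; the energies are electronic, in the gas phase. This step's reaction energy reads -12.0 kcal/mol at M06-2X/def2-TZVP and -13.4 kcal/mol at ωB97M-V/def2-TZVP, a shift of -1.4 kcal/mol. For this class (344 counted steps), shifts run from -1.8 kcal/mol to -1.1 kcal/mol in eight cases of ten, with a median of -1.4 kcal/mol; this step is among those counted and lies inside that span. With a further step of this class in hand, the reaction energy at ωB97M-V/def2-TZVP is estimated as the one at M06-2X/def2-TZVP less 1.4 kcal/mol; the margin is 0.4 kcal/mol, that span's farthest reach from its median; it is the shift's spread that the margin measures: how near either level comes to the true value is another matter. Worked on this step, -12.0 kcal/mol less 1.4 kcal/mol makes -13.4 kcal/mol: the value at ωB97M-V/def2-TZVP, to the tenth.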